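`Fc1ccc([N:2]=[N+:8]=[N-:3])cc1.C[C:1]#[C:7]c1ccco1>>C[c:1]1[n:3][n:8][n:2](-c2ccc(F)cc2)[c:7]1-c1ccco1`

`CS(=O)(=O)[N:2]=[N+:8]=[N-:3].C[C:1]#[C:7]c1ccco1>>CS(=O)(=O)[n:2]1[n:8][n:3][c:1](C)[c:7]1-c1ccco1`

One class holds both reactions shown: taken from left to right as drawn, either one is a 1,3-dipolar cycloaddition of an azide to an alkyne.

The 4-fluorophenyl member and the methylsulfonyl member share one partner on the left-hand side: the alkyne whose triple bond C7-C1 carries a furan ring on C7 and a methyl group on C1. The other partner, in each member, is an azide: a chain of three nitrogens, N2, N8 and N3, with a positive formal charge on N8 and a negative one on N3. The right-hand side of each reaction is one molecule, a triazole, whose ring has five atoms. Two new bonds join the two molecules of the left-hand side, N2-C7 and N3-C1, and they are the same two in both members. The ring runs C7, C1, N3, N8, N2. No pair of bonded atoms comes apart as drawn. The triple bond of the alkyne is gone, with C7-C1 standing as a ring bond; the open azide chain is gone too, with N8-N3 standing as a ring bond; and the formal charges on N8 and N3 are absent on the right-hand side. The one group changed from member to member is the substituent on N2: a 4-fluorophenyl group, bonded through a ring carbon para to the fluorine, in the one; a methylsulfonyl group, bonded through its sulfur, in the other. On both sides it sits directly on an atom whose bonds change: at the end of the azide chain on the left, and on the right on the ring nitrogen bonded to C7.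

The same structures, optimised at B3LYP-D3(BJ)/def2-SVP, are used for both kinds of energy, and the harmonic frequencies come from that level; lower means further towards the negative; at 1.0 kcal/mol or less apart, two reaction energies are too close to call; either member's reaction energy is a difference between the separate, relaxed molecules of the two sides: right-hand side less left-hand side; the four reaction energies are computed at B3LYP-D3(BJ)/def2-SVP for the gas phase; in the zero-point-corrected energy each molecule's electronic energy is raised by the zero-point energy of its harmonic vibrations.

For the reaction energy in electronic energy the calculation returns -68.6 kcal/mol for the 4-fluorophenyl member and -66.3 kcal/mol for the methylsulfonyl member: a difference of 2.3 kcal/mol, and the 4-fluorophenyl member lies lower.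

In the zero-point-corrected energy the reaction energy of the 4-fluorophenyl member is -64.3 kcal/mol and that of the methylsulfonyl member -62.1 kcal/mol: the 4-fluorophenyl member is lower in reaction energy by 2.2 kcal/mol.

The difference, the methylsulfonyl member's reaction energy less the 4-fluorophenyl member's, is what a formal exchange would cost or give: the methylsulfonyl member's reaction forwards together with the 4-fluorophenyl member's backwards.

From electronic energy to the zero-point-corrected energy, +4.3 kcal/mol is the shift of the 4-fluorophenyl member's reaction energy and +4.2 kcal/mol that of the methylsulfonyl member's: the difference goes from +2.3 kcal/mol to +2.2 kcal/mol, a change of 0.1 kcal/mol.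

For this class the count runs over 697 pairs, which draw on 504 reactions: signs aside, the median is 5.0 kcal/mol for a reaction energy's shift and 0.1 kcal/mol for a difference's change, and 0.3 kcal/mol bounds the change in eight pairs out of ten; for the 438 pairs that can be ranked in electronic energy, the ranking in the zero-point-corrected energy is the same in 424, reversed in none and too close to call in 14; this pair is one of the pairs counted for the class.

On a further pair from this class, the difference in the zero-point-corrected energy can be put equal to the one in electronic energy, a rule that is off by 0.3 kcal/mol or less eight times out of ten; the lower member stays the lower in 424 of 438 pairs that can be ranked; one reaction energy alone shifts by 5.0 kcal/mol in the median, at least double the 0.1 kcal/mol of a difference; the accuracy of the harmonic treatment is not what these counts test.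

This pair: a change of 0.1 kcal/mol in the difference, within the 0.3 kcal/mol that covers eight pairs in ten; the ranking is the same both times: the 4-fluorophenyl member lies lower in electronic energy and in the zero-point-corrected energy.

How often such an estimate holds was counted on some computed cases of the class; for further cases it may hold less often.

With the geometries unchanged, a better level, ωB97M-V/def2-TZVP, gives electronic reaction energies of -70.2 kcal/mol for the 4-fluorophenyl member and -63.0 kcal/mol for the methylsulfonyl member.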